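`N#C[C:3]#[N+:5][O-:8].C[C:4](C)=[CH:9]Cl`

Before any energy is quoted, it is worth asking where the bonds change at all. In both paths the reacting atoms form a ring of five atoms at the transition state: C3, N5 and O8 of `N#C[C:3]#[N+:5][O-:8]`, and C4 and C9 of `C[C:4](C)=[CH:9]Cl`. The three-atom unit carries a cyano group on C3, a positive formal charge on N5 and a negative one on O8. The alkene carries two methyl groups on C4, and a chlorine and a hydrogen on C9.

What has to be known next is how the two ends can pair up. There are two ways. In the chloro-bearing carbon at carbon path, C3-C9 forms and O8-C4 forms, which gives `CC1(C)ON=C(C#N)[C@H]1Cl`; written out, this is `N#C[C:3]#[N+:5][O-:8].C[C:4](C)=[CH:9]Cl>>C[C:4]1(C)[O:8][N:5]=[C:3](C#N)[C@H:9]1Cl`. In the chloro-bearing carbon at oxygen path, C3-C4 forms and O8-C9 forms, which gives `C[C:4]1(C)[C:3](C#N)=[N:5][O:8][C@@H:9]1Cl`. In each product the ring closes with the chlorine on the ring carbon C9. In the one product C9 is bonded to C3, in the other to O8.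

That leaves open questions. How long are the new bonds at each saddle point? How high is each barrier from the common starting point? Does the energy of the products tell the two paths apart?

Geometry is the thing to settle before the rest. For the one orientation, the optimised structure has 2.22 Å for C3-C9 and 2.41 Å for O8-C4 at the transition state of the chloro-bearing carbon at carbon path. Turning the alkene round, the saddle point shows 2.20 Å for C3-C4 and 2.40 Å for O8-C9 at the transition state of the chloro-bearing carbon at oxygen path.

A length alone does not say how far along the path a structure lies, and a measure of bonding is needed for that. On this measure, the bond orders are of Wiberg's kind, in the IAO basis, at B3LYP-D3(BJ)/def2-SVP. Judged in this way, the transition state is early in both paths. Do the two saddle points differ in how the change is shared between the new bonds? By the computed bond orders, the two paths are about the same in the mean share of their change in bond order that the two forming bonds have made and the synchronicity, all at the transition state.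

Now the energies, and a sceptic wants the convention stated before reading a single one: unless something else is named, an energy here is an electronic energy at ωB97M-V/def2-TZVP on geometries from B3LYP-D3(BJ)/def2-SVP in the gas phase, and a barrier is counted from the separated molecules. With the zero fixed, the barriers can be set side by side: going from the chloro-bearing carbon at carbon path to the chloro-bearing carbon at oxygen path raises the barrier in electronic energy above the separated molecules at ωB97M-V/def2-TZVP//B3LYP-D3(BJ)/def2-SVP in the gas phase by 1.5 kcal/mol, from 14.3 kcal/mol to 15.8 kcal/mol.

How does the verdict stand? On these barriers, the chloro-bearing carbon at carbon path is favoured over the chloro-bearing carbon at oxygen path, of the paths computed.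

Is the gap also there when the energies are taken from the method that supplied the geometries? In that case, the barrier in electronic energy above the separated molecules at B3LYP-D3(BJ)/def2-SVP in the gas phase on the chloro-bearing carbon at oxygen path, 12.0 kcal/mol, is higher than that on the chloro-bearing carbon at carbon path, 10.6 kcal/mol.

One question remains, whether the products separate the two orientations. Both are five-membered rings made of the same atoms, with the same groups attached. They differ only in which neighbour C9 has gained. For the two product sides, the reaction energy in electronic energy between the separate, relaxed molecules of the two sides at ωB97M-V/def2-TZVP//B3LYP-D3(BJ)/def2-SVP in the gas phase on the chloro-bearing carbon at carbon path, -52.4 kcal/mol, and that on the chloro-bearing carbon at oxygen path, -52.0 kcal/mol, are about the same.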